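The bonds to make and break are read off `FC/[C:3](=[O+:4]/[O-:5])[CH2:6]F>>FC/[C:3]([O:4][OH:5])=[CH:6]\F`: H6-O5 forms and H6-C6 breaks. The step drawn here, read from left to right, is a 1,4-shift of a hydrogen from the syn alkyl group of a carbonyl oxide to its end oxygen. The reactant is a carbonyl oxide: C3 is double-bonded to O4, which carries the formal positive charge, and O4 is singly bonded to O5, which carries the formal negative charge. C3 also bears two fluoromethyl groups. The carbon of one of them is C6, which holds a fluorine and two hydrogens, one of them H6. In the product the formal charges are gone: C6-C3 rises to a double bond, C3-O4 drops to a single bond, O5 bears the former H6, and C6 keeps its fluorine and one hydrogen. The geometries come from B3LYP-D3(BJ)/def2-SVP; the barriers, electronic energies in the gas phase, count from the reactant at its lowest located minimum. This step's barrier reads 16.7 kcal/mol at B3LYP-D3(BJ)/def2-SVP and 18.3 kcal/mol at B3LYP-D3(BJ)/def2-TZVP, a move by +1.6 kcal/mol. Eight of ten of the 52 steps of its class computed alike show a move between +0.6 kcal/mol and +1.8 kcal/mol, with a median of +1.3 kcal/mol: this step lies inside that span. An estimate for a next step of the class computed alike: its barrier at B3LYP-D3(BJ)/def2-SVP and the class's median on top, 0.7 kcal/mol either way, for the barrier at B3LYP-D3(BJ)/def2-TZVP; eight of ten or more of the counted steps bear that out. With nothing added this step's barrier at B3LYP-D3(BJ)/def2-SVP lies 1.6 kcal/mol from the one at B3LYP-D3(BJ)/def2-TZVP; the class's median brings it to 18.0 kcal/mol, which is 0.3 kcal/mol off: within the allowance. This step belongs to the 52 steps counted.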